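What can be read off the drawings before anything is computed? The diene `C=CC(=C)C` is common to both reactions, and it meets one of two aldehydes: `O=CCc1ccc(F)cc1` in the 4-fluorophenyl member, `CN(C)C(=O)CC=O` in the dimethylcarbamoyl member. With labels, the two reactions are `C[C:2]([CH:9]=[CH2:8])=[CH2:5].Fc1ccc(C[CH:7]=[O:3])cc1>>C[C:2]1=[CH:9][CH2:8][C@@H:7](Cc2ccc(F)cc2)[O:3][CH2:5]1` and `C[C:2]([CH:9]=[CH2:8])=[CH2:5].CN(C)C(=O)C[CH:7]=[O:3]>>CN(C)C(=O)C[C@@H:7]1[CH2:8][CH:9]=[C:2](C)[CH2:5][O:3]1`. C5 and C8 are the methylene ends of the diene, and C7 and O3 are the aldehyde carbon and its oxygen. C8-C7 forms and C5-O3 forms, so a six-membered ring closes. C7-O3, C2-C5 and C8-C9 each drop to a single bond, and C9-C2 rises to a double bond. The methyl group sits on C2 in both reactions. The varied group sits on none of the atoms that gain a bond: it stands on the methylene attached to C7, one carbon removed from the reacting centre.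

Can a change at that distance touch the barrier at all? The forecaster reasoned that the carbonyl of the dimethylcarbamoyl group would draw density from C7 and make the aldehyde a better acceptor toward the diene. It also expected the amide oxygen to add an electrostatic contact in the exo transition state. The forecaster argued that the 4-fluorophenyl ring would pull on C7 less than the amide carbonyl, and that any contact of that ring with the diene would count for less. It expected the dimethylcarbamoyl member to have the lower barrier, and it guessed a size for the gap.

Unless something else is named, barriers are counted from the separated molecules and given in electronic energy, in the gas phase, at ωB97M-V/def2-TZVP//B3LYP-D3(BJ)/def2-SVP. The members are compared by their exo transition states, and the endo ones are left out. As to the ranking of the two members, the blind forecast that the dimethylcarbamoyl member would have the lower barrier holds: the barrier in electronic energy above the separated molecules at ωB97M-V/def2-TZVP//B3LYP-D3(BJ)/def2-SVP in the gas phase for the dimethylcarbamoyl member, 25.1 kcal/mol, is lower than that for the 4-fluorophenyl member, 26.4 kcal/mol. The blind forecast of 1.5 kcal/mol for the gap by which the dimethylcarbamoyl member would lie below the other, both barriers taken in electronic energy above the separated molecules at ωB97M-V/def2-TZVP//B3LYP-D3(BJ)/def2-SVP in the gas phase, came out 0.2 kcal/mol too large, which counts as a hit. The barrier in electronic energy above the separated molecules at ωB97M-V/def2-TZVP//B3LYP-D3(BJ)/def2-SVP in the gas phase of the 4-fluorophenyl member lies 1.3 kcal/mol above that of the dimethylcarbamoyl member.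

A gap in energy leaves the bonds still to be examined. The varied group stands nearest to C7. What has to be known is how far C8-C7 has come at the transition state, and then how far C5-O3 has come. Bond orders are Wiberg bond orders in the IAO basis, at B3LYP-D3(BJ)/def2-SVP. In the calculation, the two members are about the same in the mean share of their change in bond order that the two forming bonds have made, the share of its change in bond order that C8-C7 has made, the share of its change in bond order that C5-O3 has made and the synchronicity, all at the transition state. Where along the path does that point stand? The transition state is central in both members. And where does the step end? At the far end of the path, the reaction energy in electronic energy between the separate, relaxed molecules of the two sides at ωB97M-V/def2-TZVP//B3LYP-D3(BJ)/def2-SVP in the gas phase for the dimethylcarbamoyl member, -28.7 kcal/mol, and that for the 4-fluorophenyl member, -28.8 kcal/mol, are about the same. One question is left: do the barriers keep their order under the functional used for the geometries? The barrier in electronic energy above the separated molecules at B3LYP-D3(BJ)/def2-SVP in the gas phase for the dimethylcarbamoyl member, 18.1 kcal/mol, is lower than that for the 4-fluorophenyl member, 19.6 kcal/mol.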